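Student: How close can one get to the barrier and the transition state of this ring closure from the drawn structures alone?

Let me begin with what the forecaster could see, and what not. It had the reaction `[H]/[N:8]=[CH:9]\[C:4](N)=[NH+:7]/[CH2-:5]>>N[C:4]1=[CH:9][NH:8][CH2:5][NH:7]1`, the list of bonds that change, the level and the medium. It saw no number of the calculation.

The drawing itself says a good deal. In `[H]/[N:8]=[CH:9]\[C:4](N)=[NH+:7]/[CH2-:5]` the carbon C5 bears a formal negative charge and its neighbour N7 a formal positive one. N7 is joined to C4, C4 carries an amino group and is joined to C9, and C9 is doubly bonded to N8. The chain therefore runs from C5 through N7, C4 and C9 to N8. The bond C5-N8 forms, and a ring of five atoms closes. In the product `N[C:4]1=[CH:9][NH:8][CH2:5][NH:7]1` there are no formal charges left. The double bonds N8-C9 and C4-N7 drop to single bonds, and C4-C9 rises to a double bond.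

Now the reasoning. The forecaster pictured the step as a closure of a conjugated ylide onto its own far end. It reasoned that the loss of all charge separation should make the step strongly exothermic. It thought that the amino group would raise the nucleophilicity of the ylide carbon. The forecaster assumed that the conjugated chain would already hold its two ends near one another, so that the distortion needed should be small. From an exothermic closure along a soft bending motion it expected an easy climb. It also expected a transition state that would come early, with a new bond that should still be long and a framework that would keep its reactant character.

Then the calculation. On the course of the reaction, the path runs in one stage. At the saddle point the calculation gives a C5-N8 distance of 2.32 Å at the transition state, which compares with a C5-N8 distance of 1.47 Å at the product end of the path. A word on terms comes next: by bond order is meant the Wiberg bond order in the IAO basis, by charge the IAO charge, at B3LYP-D3(BJ)/def2-SVP. The calculation then gives a bond order of 0.46 for C5-N8 at the transition state, and C5-N8 has made 37% of its change in bond order. Within the chain it gives a bond order of 1.27 for C5-N7, a bond order of 1.44 for N8-C9 and a bond order of 1.44 for C4-C9. For the charges on the two ends, the calculation gives -0.31 e on C5 at the reactant end of the path and -0.47 e on N8. At the saddle point it gives -0.24 e on C5 at the transition state and -0.46 e on N8.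

For the energies a convention is needed: the level is ωB97M-V/def2-TZVP//B3LYP-D3(BJ)/def2-SVP in the gas phase and the energies are given in electronic energy, unless something else is named; a barrier is counted from the minimum at the reactant end of the path. The calculation gives a reaction energy of -31.7 kcal/mol in electronic energy between the minima at the two ends of the path at ωB97M-V/def2-TZVP//B3LYP-D3(BJ)/def2-SVP in the gas phase. For the climb it gives a barrier of 18.4 kcal/mol in electronic energy above the minimum at the reactant end of the path at ωB97M-V/def2-TZVP//B3LYP-D3(BJ)/def2-SVP in the gas phase.

That leaves the verdicts, item by item. On the position of the saddle point along the path: the blind forecast that the transition state would be early holds: the transition state is early. On the length of the new bond: the blind forecast of 2.15 Å for C5-N8 at the transition state came out 0.17 Å too short. On the height of the climb: the blind forecast of 9.0 kcal/mol for the barrier in electronic energy above the minimum at the reactant end of the path at ωB97M-V/def2-TZVP//B3LYP-D3(BJ)/def2-SVP in the gas phase came out 9.4 kcal/mol too low.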